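Bonds to make: in `[CH:8]#[N+:1][CH2-:5].CC(=O)OCC[C:4]#[CH:9]>>CC(=O)OCC[C:4]1=[CH:9][CH2:5][N:1]=[CH:8]1`, C8-C4 and C5-C9 form, and I call this path 2. In `[CH:8]#[N+:1][CH2-:5].CC(=O)OCC[C:4]#[CH:9]>>CC(=O)OCC[C:4]1=[CH:9][CH:8]=[N:1][CH2:5]1`, C8-C9 and C5-C4 form, and this is path 1. No bond breaks as drawn.

Now I read the partners. In `[CH:8]#[N+:1][CH2-:5]`, N1 stands between the two reacting ends. C8 carries one hydrogen and is tied to N1 by a triple bond. C5 is the methylene end, with the formal negative charge. N1 has the formal positive charge. In `CC(=O)OCC[C:4]#[CH:9]`, C4 and C9 are joined by a triple bond. C9 carries one hydrogen. C4 carries the two-carbon chain that ends in the ester group.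

I see the fork now, and it is one of orientation. C5 meets C9 in path 2 and C4 in path 1. C8 takes the other alkyne carbon each time. C4-C9 is drawn triple in the alkyne and double in both products, and N1-C8 likewise goes from triple to double. Both products are five-membered rings. In `CC(=O)OCC[C:4]1=[CH:9][CH2:5][N:1]=[CH:8]1`, the methylene carbon C5 is bonded to C9, the ring carbon with the hydrogen. In `CC(=O)OCC[C:4]1=[CH:9][CH:8]=[N:1][CH2:5]1`, C5 is bonded to C4, the ring carbon with the chain.

So I have four questions. Where on the path does each transition state stand? How high is each barrier? Can I name a winner? What do the two transition states show side by side? I take them in turn and commit to each answer before I go on.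

I start with position. By bond order is meant the Wiberg bond order in the IAO basis, by charge the IAO charge, at B3LYP-D3(BJ)/def2-SVP. For the place of the saddle points, the transition state is early in both paths. Now the two new bonds of path 1. C5-C4 and C8-C9 are about equally far along at the transition state of path 1.

Next come the heights, and both paths start from the same two molecules. Energies are given in electronic energy at ωB97M-V/def2-TZVP//B3LYP-D3(BJ)/def2-SVP in the gas phase, unless something else is named, and a barrier is counted from the separated molecules. The barrier in electronic energy above the separated molecules at ωB97M-V/def2-TZVP//B3LYP-D3(BJ)/def2-SVP in the gas phase on path 2, 9.1 kcal/mol, and that on path 1, 9.4 kcal/mol, are about the same. As a gap, the barrier in electronic energy above the separated molecules at ωB97M-V/def2-TZVP//B3LYP-D3(BJ)/def2-SVP in the gas phase of path 1 and that of path 2 lie 0.3 kcal/mol apart, which counts as about the same. For the verdict, path 2 and path 1 lie too close to name a winner.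

What do the two transition states look like side by side? The two paths are about the same in the mean share of their change in bond order that the two forming bonds have made, the charge on C8, the charge on C5 and the synchronicity, all at the transition state. I turn next to the two alkyne carbons, each of which meets a different end in the two paths. In path 2, where C8 meets C4 and C5 meets C9, the optimised structure has a charge of -0.04 e on C4 at the transition state of path 2 and a charge of -0.27 e on C9. In path 1, where C5 meets C4 and C8 meets C9, the calculation has a charge of -0.08 e on C4 at the transition state of path 1 and a charge of -0.24 e on C9.

Now I go to the other end of each path, the two rings. The reaction energy in electronic energy between the separate, relaxed molecules of the two sides at ωB97M-V/def2-TZVP//B3LYP-D3(BJ)/def2-SVP in the gas phase on path 2, -94.8 kcal/mol, and that on path 1, -95.3 kcal/mol, are about the same.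

One thing remains on my list, a second look at the barriers. The barrier in electronic energy above the separated molecules at B3LYP-D3(BJ)/def2-SVP in the gas phase on path 2, 6.9 kcal/mol, and that on path 1, 7.1 kcal/mol, are about the same.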